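Look at `c1coc(C[S:9][O:5][CH2:2][C:8]#[CH:1])n1>>c1coc(C[S@:9]([CH:1]=[C:8]=[CH2:2])=[O:5])n1`: you have to make the bond C1-S9, and you have to break the bond C2-O5. As drawn, from left to right, this step is a [2,3]-sigmatropic rearrangement of a propargylic sulfenate to an allenyl sulfoxide.

What are you starting from? Read the reactant from its ring end. You have a five-membered ring with one oxygen and one nitrogen, an oxazole, and the ring carbon between those two heteroatoms carries a methylene group. That methylene carbon is joined to S9, a sulfur with two single bonds, and its second single bond goes to O5. O5 is joined to C2, a second methylene carbon with two hydrogens. C2 is joined to C8, which bears no hydrogen, and C8 is triply bonded to C1, the terminal carbon with its one hydrogen. So the reacting atoms lie along one chain: S9, O5, C2, C8, C1. Where do the two atoms of the new bond stand? At the two ends of that chain. At the saddle point these reacting atoms form a ring of five atoms.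

And what is new in the product, `[CH2:2]=[C:8]=[CH:1][S@:9](=[O:5])Cc1ncco1`? S9 now bears C1 through the new bond, and C2 has lost O5. O5-S9 rises to a double bond, which makes S9 a sulfoxide sulfur, drawn with one definite configuration. C8-C2 rises to a double bond, and C1-C8, triple in the reactant, is a double bond in the product. You now have an allene unit in which C1 bears S9 and one hydrogen, C8 stands in the middle, and C2 is a terminal carbon with two hydrogens.

Electronic energies in the gas phase, barriers from the reactant at its lowest located minimum; both levels on geometries from B3LYP-D3(BJ)/def2-SVP. -1.7 kcal/mol: by so much this step's barrier moves from M06-2X/def2-TZVP, 23.9 kcal/mol, to ωB97M-V/def2-TZVP, 22.2 kcal/mol. Of its class 42 steps are computed alike: for them that move has a median of -1.7 kcal/mol, and eight of ten lie between -2.4 kcal/mol and -1.3 kcal/mol: this step lies inside that span. Add the class's median to a barrier at M06-2X/def2-TZVP: in eight of ten or more of these steps the sum lay within 0.7 kcal/mol of the barrier at ωB97M-V/def2-TZVP; on a next step of the class allow for as much. For this step too the sum came within the allowance: 22.2 kcal/mol, 0.0 kcal/mol from its barrier at ωB97M-V/def2-TZVP; taken as it is, the barrier at M06-2X/def2-TZVP misses that at ωB97M-V/def2-TZVP by 1.7 kcal/mol; this step is itself among the 42 steps counted.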